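A: Start with what is drawn. The reactant is `CC(O)(CO)C(N)C(=O)O`, with labels `C[C:2](C(N)[C:8](O)=[O:7])([OH:6])[CH2:5]O`. C2 is a carbon with four different neighbours: a methyl group, the hydroxyl oxygen O6 that bears H6, the hydroxymethyl carbon C5, and the carbon that carries the amino group. That amino-bearing carbon links C2 to C8, the carbon of the carboxylic acid group, whose carbonyl oxygen is O7.

B: And the product?

A: It is `C[C:2](=[O:6])C(N)[C:8](O)([OH:7])[CH2:5]O`. C5 ends up on C8, H6 ends up on O7, and C2 is left as a ketone carbon. Bond by bond: C2-C5 breaks. C5-C8 forms. O6-H6 breaks. O7-H6 forms. C2-O6 rises to a double bond. C8-O7 drops to a single bond.

B: How are the reacting atoms arranged at the saddle point?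

A: They form a ring of six atoms: C2, C5, C8, O7, H6 and O6.

B: What would one say from the structures alone?

A: The forecaster pictured a neutral cyclic transition state in which the migrating carbon would bridge its old and its new partner. It reasoned that this bridging should be costly, and that the acid group would give up stabilisation as its carbon pyramidalises. The forecaster judged the product side to be the less stable one, so it expected a late transition state.

B: And the sequence?

A: The forecaster expected C2-C5 to loosen ahead of the closing of C5-C8, because the growing carbonyl character at C2 should push C5 away. The forecaster thought proton and carbon would move out of step, so that the path should show two stages.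

B: Then the conventions, and after that the path.

A: For the energies, the level is B3LYP-D3(BJ)/def2-SVP in the gas phase and the energies are given in electronic energy, unless something else is named; a barrier is counted from the minimum at the reactant end of the path. For the bonds, bond orders are Wiberg bond orders in the IAO basis.

B: Take a point on the reactant side and look at the old carbon-carbon bond and at the proton.

A: The calculation gives that at 26% of the stretch of the path in which the bonds change the electronic energy at B3LYP-D3(BJ)/def2-SVP in the gas phase is 45.7 kcal/mol above the minimum at the reactant end of the path, with C5-C8 at 2.42 Å (bond order 0.06), O7-H6 at 1.71 Å (0.10), C2-C5 at 2.06 Å (0.70), O6-H6 at 0.98 Å (0.76).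

B: Where does the saddle point lie?

A: By the calculation, the transition state lies at 60% of the stretch of the path in which the bonds change. On its position: the blind forecast that the transition state would be late does not hold: judged by how far the bond changes have come, the transition state is central.

B: How high is it?

A: The calculation gives a 68.6 kcal/mol barrier in electronic energy above the minimum at the reactant end of the path at B3LYP-D3(BJ)/def2-SVP in the gas phase. A second level on the same geometry gives a 73.9 kcal/mol barrier in electronic energy above the minimum at the reactant end of the path at ωB97M-V/def2-TZVP//B3LYP-D3(BJ)/def2-SVP in the gas phase. On the height: the blind forecast of 60.0 kcal/mol for the barrier in electronic energy above the minimum at the reactant end of the path at B3LYP-D3(BJ)/def2-SVP in the gas phase came out 8.6 kcal/mol too low.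

B: Now the product side. Look at the new bond to C8 and at where H6 stands.

A: There the calculation gives that at 98% of the stretch of the path in which the bonds change the electronic energy at B3LYP-D3(BJ)/def2-SVP in the gas phase is 33.7 kcal/mol above the minimum at the reactant end of the path, with C5-C8 at 1.69 Å (bond order 0.88), O7-H6 at 0.99 Å (0.73), C2-C5 at 2.57 Å (0.02), O6-H6 at 1.62 Å (0.13).

B: Which of the changes can be put in order?

A: The carbon's departure against the proton: along the path C2-C5 changes before O6-H6, and along the path O7-H6 lags behind C2-C5.

B: And the two carbon-carbon bonds against each other?

A: On that pair: the blind forecast that C2-C5 would change before C5-C8 along the path has the numbers leaning in its favour: they put C2-C5 ahead, though not by enough on every measure for a firm call.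

B: What about the shape of the path?

A: On the shape: the forecast that the path would run in two stages does not hold: along the path the bonds change in one stage.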